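As drawn in `[H]/N=[C:5](\N)[N:4](N)N/[CH:2]=[N:7]\C>>[H]/N=[C:5](\N)[N:7](C)[CH:2]1N[N:4]1N`, an imino group and an amino group sit on C5, and C5 is also bonded to N4. By its class are meant the steps of two public data sets, computed anew, that share its pattern of bonds formed, broken and changed in order between the same elements. The reactant is an open chain that holds no ring, and neither side of the reaction carries a formal charge. C5 is bonded to three nitrogen atoms: to the imino nitrogen by a double bond, and to the amino nitrogen and N4 by single bonds. N4 bears a terminal amino group and is bonded to a further nitrogen that carries one hydrogen, and this linking nitrogen is bonded to C2. Three nitrogen atoms therefore stand in a row: the terminal amino nitrogen, N4 and the linking nitrogen. C2 bears one hydrogen and is joined by a double bond to N7, and N7 carries a methyl group. The chain from C5 through N4 and the linking nitrogen to C2 and N7 contains every atom that the step needs. Reactant and product are isomers. The N4-C5 bond breaks and the C5-N7 bond forms, and in this way the carbon C5, with its imino and amino groups, passes from N4 to N7. In the same step the N4-C2 bond forms and the C2-N7 bond drops to a single bond. At the saddle point, N4, C2, N7 and C5 form a ring of four atoms. New in the product is a three-membered diaziridine ring of C2, N4 and the linking nitrogen; N4 there bears its amino group, and N7, which carries the methyl group, now links C2 to C5. Electronic energies in the gas phase, barriers from the minimum at the reactant end of the path; both levels on geometries from B3LYP-D3(BJ)/def2-SVP. -0.2 kcal/mol: by so much this step's barrier moves from M06-2X/def2-TZVP, 67.2 kcal/mol, to ωB97M-V/def2-TZVP, 67.0 kcal/mol. Of its class 101 steps are computed alike: for them that move has a median of -0.8 kcal/mol, and eight of ten lie between -1.9 kcal/mol and +0.4 kcal/mol: this step lies inside that span. For a next step of this class computed alike: add the class's median to the barrier at M06-2X/def2-TZVP and allow for 1.2 kcal/mol: in eight of ten or more of these steps the sum lay that near the barrier at ωB97M-V/def2-TZVP. This step's own sum, 66.4 kcal/mol, misses its barrier at ωB97M-V/def2-TZVP by 0.6 kcal/mol: within the allowance; with nothing added the two barriers lie 0.2 kcal/mol apart; this step is one of the 101 steps counted.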